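Student: What happens to the atoms when these two molecules react, and how high is the barrier on the way?

Tutor: Let us read the drawing with care, then follow the path from one end to the other. Here is the reaction: `C[C-:8](C)[N+:2]#[CH:9].CCC[C:3]#[N:5]>>CCC[C:3]1=[N:5][C:8](C)(C)[N:2]=[CH:9]1`. In the molecule written on the left, C8 carries two methyl groups and a formal negative charge. Next to it stands N2, with a formal positive charge, and N2 is joined by a triple bond to C9, which carries one hydrogen. In the other molecule, C3 carries a propyl chain and is joined by a triple bond to N5, which carries nothing further. So each molecule has two atoms that take part: C8 and C9 in the one, C3 and N5 in the other. Two bonds form, C9-C3 and C8-N5. The product as drawn holds a five-membered ring, with both methyl groups on one ring carbon and the propyl chain on another. C3-N5 is a triple bond on the left of the arrow and a double bond on the right, and so is N2-C9.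

As drawn, from left to right, this step is a 1,3-dipolar cycloaddition of a nitrile ylide to a cyano group.

That leaves the energy and the bonds along the path to follow, and two conventions come in here. What follows is electronic energy at B3LYP-D3(BJ)/def2-SVP in the gas phase, with each barrier counted from the complex of the two partners, wherever nothing else is named. The bond orders are of Wiberg's kind, in the IAO basis and the charges are IAO charges.

Take C9-C3 and C8-N5 as the two bonds to watch: the point at 1% of the stretch of the path in which the bonds change has an electronic energy at B3LYP-D3(BJ)/def2-SVP in the gas phase of 7.2 kcal/mol above the complex of the two partners, with 2.68 Å for C9-C3 (bond order 0.07), 2.60 Å for C8-N5 (0.04).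

Where does the transition state lie? 33% of the stretch of the path in which the bonds change lies before the transition state. And what do C9-C3 and C8-N5 look like at that place? The point at 33% of the stretch of the path in which the bonds change has an electronic energy at B3LYP-D3(BJ)/def2-SVP in the gas phase of 11.7 kcal/mol above the complex of the two partners, with 2.23 Å for C9-C3 (bond order 0.29), 2.37 Å for C8-N5 (0.18). How far have the two forming bonds come there? At the transition state the two forming bonds stand, on average, at 23% of their change in bond order; under 40% counts as early and over 60% as late, so it is early; the per cent of the stretch measures something else, the place on the way.

How high is the barrier? The climb comes out as a barrier of 11.7 kcal/mol in electronic energy above the complex of the two partners at B3LYP-D3(BJ)/def2-SVP in the gas phase. Beside it stands a barrier of 12.7 kcal/mol in electronic energy above the complex of the two partners at ωB97M-V/def2-TZVP//B3LYP-D3(BJ)/def2-SVP in the gas phase. Along the path the bonds change in one stage.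

Now look again at C9-C3 and C8-N5, the two new bonds: the point at 98% of the stretch of the path in which the bonds change has an electronic energy at B3LYP-D3(BJ)/def2-SVP in the gas phase of 36.7 kcal/mol below the complex of the two partners, with 1.51 Å for C9-C3 (bond order 1.01), 1.65 Å for C8-N5 (0.89).

From the point at 98% of that stretch the energy has 13.2 kcal/mol yet to fall to the minimum at the product end of the path. The step has a reaction energy that comes to -49.9 kcal/mol in electronic energy between the minima at the two ends of the path at B3LYP-D3(BJ)/def2-SVP in the gas phase.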